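Read off the drawing of `CC[C:3]1=[C:5](OC)[CH2:1][O:4][C:8](=O)[CH2:9]1>>CC[C:3]([C:5](OC)=[CH2:1])=[CH2:9].O=[C:8]=[O:4]`: an ethyl group sits on C3 and a methoxy group on C5, the two carbons of the ring double bond. Next to them are two methylene carbons, C1 on C5 and C9 on C3. As drawn, from left to right, this step is a retro-hetero-Diels-Alder loss of carbon dioxide from a 3,6-dihydro-2-pyranone to a diene. The reactant's six-membered ring runs C3, C5, C1, O4, C8, C9, with O4 as its one ring oxygen and a carbonyl oxygen on C8. Two bonds break, C9-C8 and C1-O4. That frees C8 with both its oxygens, and O4-C8 rises to a double bond, which makes carbon dioxide the small product. The remaining four ring carbons open into a chain, the diene. Here C9-C3 rises to a double bond, C5-C1 rises to a double bond, and C3-C5 drops to a single bond. C1 and C9 are the two ends of that chain, C3 and C5 its inner pair. As its zero a barrier has the reactant at its lowest located minimum; the barriers told here are electronic energies, all at B3LYP-D3(BJ)/def2-SVP; no structure was relaxed in a solvent model: each such model acts on the gas-phase geometries as they are. For this step a barrier of 32.9 kcal/mol in a conductor-like polarizable continuum model of acetonitrile stands beside one of 33.4 kcal/mol in the SMD (solvation model based on density) continuum model of acetonitrile; the shift with the change of model is +0.5 kcal/mol. In the class as counted, 493 steps, a median shift of +0.7 kcal/mol is found, and a span of +0.3 kcal/mol to +1.1 kcal/mol for eight of ten; this step belongs to those counted and lies within that span. With a further step of the class in view, add 0.7 kcal/mol to the value in the conductor-like model of acetonitrile, and the result estimates that step's barrier in the SMD model of acetonitrile; the margin on that is 0.4 kcal/mol, the farthest that the span runs from its median; the margin tells how well the one model's barrier can stand in for the other's, nothing on either model's accuracy; with 0.4 kcal/mol of margin on 0.7 kcal/mol, eight cases of ten share the sign of the shift, while its size runs from +0.3 kcal/mol to +1.1 kcal/mol. Carried out on this step, the rule gives 32.9 kcal/mol plus 0.7 kcal/mol, that is 33.6 kcal/mol, beside 33.4 kcal/mol computed in the SMD model of acetonitrile, and that leaves 0.2 kcal/mol, inside the margin; with nothing added the gap would be 0.5 kcal/mol.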